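Let us begin at the reactant end of the path, with the step written out in full on the board: `COC(OC)/[C:1](=[CH:10]/[N-:8][N+:9]#[C:5]C)[CH3:2]>>COC(OC)[C:1](/[CH:10]=[N:8]\[N:9]=[CH:5]\C)=[CH2:2]`. The step drawn here, read from left to right, is a [1,6] shift of hydrogen from a methyl group, cis to the dipole on the far carbon of the vinyl group, to the nitrile carbon of an N-vinyl nitrile imine, giving an azine. This shift is one of two rival steps of this nitrile imine, and this calculation does not show it to beat the other, ring closure to a 4H-pyrazole.

We read the left-hand side along its chain. C2 is a methyl carbon on C1, and H2 is one of its three hydrogens. C1 also carries the carbon with the two methoxy groups, and C1 is double-bonded to C10. C10 is bonded to N8, N8 to N9, and N9 is triple-bonded to C5, which bears the other methyl group. The formal charges sit on N8, minus, and N9, plus.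

Now the right-hand side, where no formal charge remains. C5 holds the former H2, so C5 bears one hydrogen, its methyl group and a double bond to N9. C2 has become a methylene end, double-bonded to C1. So H2-C2 breaks and H2-C5 forms. The drawing also moves the multiple bonds along the chain: C1-C10 is single on the right, and C10-N8 is double. The carbon with the two methoxy groups looks the same on both sides. H2 has to pass from C2 to C5, and the chain between them runs through C1, C10, N8 and N9.

What we want from the calculation is the height of this path and the place of its transition state. Two conventions go on the board now. Unless something else is named, an energy here is an electronic energy at B3LYP-D3(BJ)/def2-SVP in the gas phase and a barrier is counted from the minimum at the reactant end of the path. Alongside it, the bond orders are of Wiberg's kind, in the IAO basis.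

The atoms to keep in view are H2, C2 and C5. Once 1% of the stretch of the path in which the bonds change lies behind, the electronic energy at B3LYP-D3(BJ)/def2-SVP in the gas phase has come to 8.9 kcal/mol above the minimum at the reactant end of the path; H2-C5 measures 2.01 Å (bond order 0.05), H2-C2 measures 1.11 Å (0.90).

Where does the transition state lie? The transition state comes at 50% of the stretch of the path in which the bonds change. Judged by how far the bond changes have come at the transition state, 46% on average (under 40% early, over 60% late), the transition state is central; the per cent of the stretch says where it lies on the way, which is another measure.

And how high does that saddle point stand? The climb comes out as a barrier that comes to 19.7 kcal/mol above the minimum at the reactant end of the path, in electronic energy at B3LYP-D3(BJ)/def2-SVP in the gas phase, and next to it stands a barrier that comes to 21.9 kcal/mol above the minimum at the reactant end of the path, in electronic energy at ωB97M-V/def2-TZVP//B3LYP-D3(BJ)/def2-SVP in the gas phase. The path runs in one stage.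

We turn once more to H2, with H2-C5 and H2-C2 in view. Once 73% of the stretch of the path in which the bonds change lies behind, the electronic energy at B3LYP-D3(BJ)/def2-SVP in the gas phase has come to 10.5 kcal/mol above the minimum at the reactant end of the path; H2-C5 measures 1.13 Å (bond order 0.79), H2-C2 measures 1.72 Å (0.13). The point at 73% of that stretch is not the path's end: its energy stands 33.4 kcal/mol above the minimum at the product end of the path. For the step as a whole we have a reaction energy that comes to -22.9 kcal/mol between the minima at the two ends of the path, in electronic energy at B3LYP-D3(BJ)/def2-SVP in the gas phase.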